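How far along its path does the saddle point of the step `COC(=O)[C:7]1=[C:8](c2ccc(F)cc2)[O:5][C:6](=[O:10])[C:4]1=[O:3]>>COC(=O)[C:7]([C:8](c1ccc(F)cc1)=[O:5])=[C:4]=[O:3].[C-:6]#[O+:10]` lie, and where does that saddle point stand among the steps of its class?

Two bonds have to be broken, O5-C6 and C6-C4, and no bond has to be made between atoms that start apart. As drawn, from left to right, this step is a loss of carbon monoxide from a furan-2,3-dione to an alpha-oxoketene.

The ring of the reactant is five-membered, with one oxygen and four carbons. Going round it one meets C4, C6, O5, C8 and C7, and C7 closes back onto C4. C6 stands between O5 and C4, so the two bonds to be broken are the two ring bonds of a single atom. C6 bears O10 as a carbonyl oxygen, and C4 bears O3 as a carbonyl oxygen, so the ring holds two carbonyl carbons side by side. C7 and C8 share the ring's carbon-carbon double bond. C7 bears the methyl ester group. C8 bears O5 and a phenyl ring whose fluorine stands para to the point of attachment.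

With both ring bonds of C6 broken, C6 and O10 leave as carbon monoxide. C6-O10 is drawn double in the ring and triple in the small product, where C6 carries a formal negative charge and O10 a formal positive one. What remains is an open chain running from O5 through C8 and C7 to C4 and O3. In this chain O5-C8 rises to a double bond, and C8 is now a ketone carbon bearing the fluorinated phenyl ring. C7-C8 drops to a single bond. C4-C7 rises to a double bond. C4-O3 is drawn double on both sides, and C4 now stands between C7 and O3 as the central carbon of the ketene. C7 bears the methyl ester group on both sides of the arrow, and that group and the fluorinated phenyl ring are drawn the same in reactant and product. One molecule goes in and two come out.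

How far a bond has come means the share that it has made of its change in Wiberg bond order between the path's two ends; energies are electronic, at B3LYP-D3(BJ)/def2-SVP, in the gas phase, counted from the minimum at the reactant end of the path. This step's barrier is 31.3 kcal/mol and its reaction energy +18.8 kcal/mol. At the saddle point O5-C6 measures 2.07 Å (bond order 0.24) and C6-C4 measures 2.08 Å (bond order 0.36). 68%: so far, on the mean, the two breaking bonds have come at the saddle point; over 158 steps of the class, computed alike, the median is 69%, and the middle eight tenths run from 65% to 74%: this step lies inside that span. Cut in two at their median reaction energy, +18.8 kcal/mol, these steps part so: the less uphill half has its saddle points at a median of 67%, the other half at 72%: in this class the bonds have come less far at the saddle points of the less uphill steps; this step is of the less uphill half. Over 87 classes computed alike the classes' saddle points lie at a median of 27% in the most downhill third of the classes, by their median reaction energies (-107.9 kcal/mol to -31.5 kcal/mol), of 39% in the middle third and of 51% in the third at the uphill end (-9.5 kcal/mol to +39.7 kcal/mol); this step's class, at +18.8 kcal/mol, stands in the last third; for related steps textbooks know this direction, the more downhill the earlier the saddle point, as the Hammond postulate. Of every 100 steps of this step's class 78 have the bond in O5-C6's place further along at the saddle point, 0 the one in C6-C4's place, and in 22 the two are level or no call can be made; in this step O5-C6 is the further along. Eight of ten or more of the steps of this step's class keep within 5 points of its median; allow for as much on a next step of the class; less far the less uphill that next step is. This step's reaction energy is better taken from ωB97M-V/def2-TZVP, which on the same geometries gives +9.8 kcal/mol. At ωB97M-V/def2-TZVP the median reaction energy for this step's class would be about +12 kcal/mol in place of +18.8 kcal/mol.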